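What could a forecaster have in hand before any calculation? It had the drawn structures, the list of bonds that change, the level and the medium, and it had no energy, length or orbital. The drawing gives this step: `Fc1ccccc1[C:3]#[N+:5][S-:9].CS[C:7]#[CH:8]>>CS[c:7]1[c:3](-c2ccccc2F)[n:5][s:9][cH:8]1`. The step drawn here, read from left to right, is a 1,3-dipolar cycloaddition of a nitrile sulfide to an alkyne. Partner A is `Fc1ccccc1[C:3]#[N+:5][S-:9]`, which bears C3, N5 and S9, and partner B is `[CH:8]#[C:7]SC`, which bears C7 and C8. C3 bears the ortho-fluorophenyl ring and is triple-bonded to N5, which carries the positive formal charge, while S9 carries the negative one. C7 bears the methylthio group, and C8 is the terminal alkyne carbon with its hydrogen. C3-C7 and S9-C8 are the new bonds. The product holds a five-membered ring.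

What has to be judged from that alone? One question is where along the path the transition state should stand. The forecaster reasoned that a weak, polarised dipole and the alkyne would be exchanged for a stable ring. It concluded that the step should run strongly downhill. It inferred an early transition state with both new bonds still long.

Then come the two distances. The forecaster reasoned that the methylthio group on C7 should push lone-pair density into the triple bond and leave C8 electron-rich. It judged that C3 should be the electrophilic end of the dipole and S9 the nucleophilic end. The pairing of S9 with C8 would therefore carry only a weak polar push. The forecaster also reasoned that carbon-carbon bonds would be shorter than carbon-sulfur bonds and that the large sulfur atom would keep its partner further off. C3-C7 should thus be the shorter distance at the transition state and S9-C8 the longer.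

That leaves the height of the climb. The forecaster thought that a nitrile sulfide should be a reactive dipole with a small frontier gap. It expected the barrier to be set by that gap, by a simple alkyne partner and by a mild mismatch of polarity, with the fluorophenyl group perturbing only weakly.

What does the calculation say? A saddle point has to exist before any distance means anything, and the calculation locates one with a single imaginary frequency of 364i cm-1. Along the path the bonds change in one stage.

Now the distances, one at a time. Start with the carbon end, where the optimised structure has C3-C7 at 2.37 Å at the transition state, against C3-C7 at 1.45 Å at the product end of the path. The blind forecast of 2.25 Å for C3-C7 at the transition state was 0.12 Å too short, which counts as a hit. At the sulfur end the same structure has S9-C8 at 2.63 Å, against S9-C8 at 1.72 Å at the product end of the path. The blind forecast of 2.55 Å for S9-C8 at the transition state was 0.08 Å too short, which counts as a hit.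

Can distances alone place a saddle point on the path? They need a measure of bonding beside them, and here bond orders are Wiberg bond orders in the IAO basis and charges are IAO charges, at B3LYP-D3(BJ)/def2-SVP. The two new contacts carry a C3-C7 bond order of 0.21 at the transition state and an S9-C8 bond order of 0.27. Of the two bonds drawn as triple, the same structure has a C3-N5 bond order of 2.19 and a C7-C8 bond order of 2.52. Set against their full range, C3-C7 stands at 17% of its change in bond order, and S9-C8 stands at 22% of its change in bond order. On average the two forming bonds stand at 20% of their change in bond order. The pair of new bonds has a synchronicity of 0.87 at the transition state. In the motion across the saddle, C3-C7 makes up 74% of the stretching of the two forming bonds in the imaginary mode. As to the position of that saddle along the path, the blind forecast that the transition state would be early holds: the transition state is early.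

Which pairing of frontier orbitals lies closer? Here the gap from the HOMO of partner B to the LUMO of partner A at B3LYP-D3(BJ)/def2-SVP, 4.1 eV, is smaller than the gap from the HOMO of partner A to the LUMO of partner B at B3LYP-D3(BJ)/def2-SVP, 5.7 eV.

What remains are the energies, and their terms need fixing. Throughout, the level is ωB97M-V/def2-TZVP//B3LYP-D3(BJ)/def2-SVP in the gas phase and the energies are given in electronic energy, unless something else is named; a barrier is counted from the complex of the two partners. For the whole step, the calculation assigns a reaction energy of -78.6 kcal/mol in electronic energy between the minima at the two ends of the path at ωB97M-V/def2-TZVP//B3LYP-D3(BJ)/def2-SVP in the gas phase. How high is the saddle itself? The computed answer is a barrier of 15.5 kcal/mol in electronic energy above the complex of the two partners at ωB97M-V/def2-TZVP//B3LYP-D3(BJ)/def2-SVP in the gas phase. The blind forecast of 13.0 kcal/mol for the barrier in electronic energy above the complex of the two partners at ωB97M-V/def2-TZVP//B3LYP-D3(BJ)/def2-SVP in the gas phase was 2.5 kcal/mol too low.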